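`CNC(=O)[C@H]1C[C@@H:7]2[CH:5]=[CH:6][C@H:8]1[N:1]=[N:4]2>>CNC(=O)[C@H]1C[CH:7]=[CH:5][CH:6]=[CH:8]1.[N:4]#[N:1]`

`C1CC1[C@@H]1C[C@H:7]2[CH:5]=[CH:6][C@@H:8]1[N:1]=[N:4]2>>C1CC1[C@@H]1C[CH:7]=[CH:5][CH:6]=[CH:8]1.[N:4]#[N:1]`

Read from left to right, both reactions drawn here are of one class: each is a retro-Diels-Alder loss of dinitrogen from the bridged adduct of an azine and an alkene or allene.

The single change between the two structures is the group on one ring carbon: the methylcarbamoyl member carries a methylcarbamoyl group there, and the cyclopropyl member carries a cyclopropyl group. The rest of the skeleton is common to both. Each starting material is a bridged bicycle with C7 and C8 as its bridgehead carbons. Three bridges join these two atoms: an alkene bridge of C5 and C6, a bridge of N4 and N1 with a nitrogen-nitrogen double bond, and a saturated two-carbon bridge made of a methylene and the carbon that bears the changed group. In both members, C7-N4 and N1-C8 break, and the two nitrogens leave as dinitrogen. C7-C5 rises to a double bond, C8-C6 rises to a double bond, N1-N4 rises to a triple bond, and C6-C5 drops to a single bond. The changed group sits on none of these atoms. The carbon bearing it is bonded directly to C8, which places the group next to a reacting atom, and the methylene links that carbon to C7. The products are dinitrogen and a six-membered carbon ring with two double bonds, still carrying the group on its saturated ring carbon.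

The two barriers have the same kind of zero: the reactant at its lowest located minimum; both kinds of energy rest on the geometries computed at B3LYP-D3(BJ)/def2-SVP, and the harmonic frequencies are computed there too; the numbers compared are barriers at B3LYP-D3(BJ)/def2-SVP in the gas phase; gaps of 1.0 kcal/mol or less are left uncalled; a zero-point-corrected energy holds the electronic energy and the zero-point energy of the harmonic vibrations.

The methylcarbamoyl member comes to a barrier of 8.0 kcal/mol in electronic energy, the cyclopropyl member to one of 6.8 kcal/mol; the cyclopropyl member's is the lower by 1.2 kcal/mol.

The barriers in the zero-point-corrected energy are 6.1 kcal/mol for the methylcarbamoyl member and 5.0 kcal/mol for the cyclopropyl member; between the two lies a gap of 1.1 kcal/mol, the cyclopropyl member being the lower.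

The methylcarbamoyl member's barrier moves by -1.9 kcal/mol from electronic energy to the zero-point-corrected energy, the cyclopropyl member's by -1.8 kcal/mol: the gap (the cyclopropyl member's barrier less the methylcarbamoyl member's) goes from -1.2 kcal/mol to -1.1 kcal/mol and so moves by 0.1 kcal/mol.

With 416 pairs of 385 reactions of this class counted, a gap moves by 0.1 kcal/mol in the median where a barrier moves by 1.9 kcal/mol (sizes alone), and by 0.1 kcal/mol or less in eight pairs of ten; the order that is called in electronic energy, in 71 pairs, stands in the zero-point-corrected energy in 59, is turned round in none and is too close to call in 12; this pair is one of those counted.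

As for a further pair of this class, the gap in electronic energy carries over to the zero-point-corrected energy as it is, within 0.1 kcal/mol in eight cases of ten; a barrier by itself moves by 1.9 kcal/mol in the median, at least twice as far as a gap (0.1 kcal/mol); how true the harmonic treatment is lies outside these numbers.

This pair's gap moves by 0.1 kcal/mol, within the allowance of 0.1 kcal/mol; the cyclopropyl member has the lower barrier in electronic energy and in the zero-point-corrected energy alike: the order holds.

How often such an estimate holds was counted on some computed cases of the class; for further cases it may hold less often.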